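Question: what does "the barrier" mean for the addition of `C=[O+][O-]` to `CC(=O)/C=C/C(F)(F)F`, and which numbers may carry that name?

Begin with the structures as drawn. In `[CH2:2]=[O+:3][O-:6]` the methylene carbon C2 is doubly bonded to O3, which bears a formal positive charge, and O3 is bonded to O6, which bears the formal negative charge. In `CC(=O)/[CH:9]=[CH:4]/C(F)(F)F` the carbon C9 carries the acetyl group and C4 carries the trifluoromethyl group. To reach `CC(=O)[C@H:9]1[O:6][O:3][CH2:2][C@@H:4]1C(F)(F)F`, C2-C4 forms and O6-C9 forms, while C2-O3 drops to a single bond and C4-C9 drops to a single bond. The product holds a five-membered ring with two neighbouring oxygen atoms. The transition state is exo, with the enone s-cis.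

From the structures alone, the forecaster reasoned that both groups on the alkene pull electron density out of the double bond. It reasoned that the anionic oxygen would pair naturally with the carbon remote from the carbonyl group, whereas this path joins it to the carbon next to the acetyl group. That mismatch was expected to push the barrier above what the dipole would show with a simple alkene, though the forecaster thought that the reactivity of the dipole should keep the climb limited. For the reaction energy, the forecaster argued that two pi bonds are traded for two sigma bonds and that a high-energy dipole is consumed, so a strong release of energy was expected.

A convention comes before any number: energies are given in electronic energy at ωB97M-V/def2-TZVP//B3LYP-D3(BJ)/def2-SVP in the gas phase, unless something else is named, and a barrier is counted from the separated molecules. The calculation finds a -9.7 kcal/mol barrier in electronic energy above the separated molecules at ωB97M-V/def2-TZVP//B3LYP-D3(BJ)/def2-SVP in the gas phase. On the height of the saddle point, the blind forecast of 8.0 kcal/mol for the barrier in electronic energy above the separated molecules at ωB97M-V/def2-TZVP//B3LYP-D3(BJ)/def2-SVP in the gas phase came out 17.7 kcal/mol too high. For the whole step the computed result is a reaction energy in electronic energy between the separate, relaxed molecules of the two sides at ωB97M-V/def2-TZVP//B3LYP-D3(BJ)/def2-SVP in the gas phase that comes to -73.7 kcal/mol. The blind forecast of -50.0 kcal/mol for the reaction energy in electronic energy between the separate, relaxed molecules of the two sides at ωB97M-V/def2-TZVP//B3LYP-D3(BJ)/def2-SVP in the gas phase came out 23.7 kcal/mol too high.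

Now the same saddle point in other kinds of energy. As the first correction, going from electronic energy to electronic energy with zero-point energy at B3LYP-D3(BJ)/def2-SVP in the gas phase raises the barrier, counted from the separated molecules, by 1.8 kcal/mol. With the thermal terms, going from electronic energy to enthalpy at B3LYP-D3(BJ)/def2-SVP in the gas phase raises the barrier, counted from the separated molecules, by 1.1 kcal/mol, and the enthalpy version is a -8.6 kcal/mol barrier in enthalpy above the separated molecules at ωB97M-V/def2-TZVP//B3LYP-D3(BJ)/def2-SVP in the gas phase. The next step along the ladder: going from electronic energy to free energy (harmonic, 1 atm) at B3LYP-D3(BJ)/def2-SVP in the gas phase raises the barrier, counted from the separated molecules, by 14.4 kcal/mol. This leaves a 4.7 kcal/mol barrier in free energy (harmonic, 1 atm) above the separated molecules at ωB97M-V/def2-TZVP//B3LYP-D3(BJ)/def2-SVP in the gas phase. Treating the low modes differently yields a 5.0 kcal/mol barrier in free energy (low modes after Grimme, 1 atm) above the separated molecules at ωB97M-V/def2-TZVP//B3LYP-D3(BJ)/def2-SVP in the gas phase.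

The standard state of a free energy for dissolved species is a fixed concentration of each species, one mole per litre, in place of a fixed gas pressure. With that standard state the harmonic value is a 2.8 kcal/mol barrier in free energy (harmonic, 1 M) above the separated molecules at ωB97M-V/def2-TZVP//B3LYP-D3(BJ)/def2-SVP in the gas phase, and with the other treatment of the low modes the saddle point has a 3.1 kcal/mol barrier in free energy (low modes after Grimme, 1 M) above the separated molecules at ωB97M-V/def2-TZVP//B3LYP-D3(BJ)/def2-SVP in the gas phase.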